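How high is the barrier to this motion, and what shape does the molecule take along the way? The answer begins with the drawing of a nitrobenzoxazole that carries a phenylpiperazine: `O=[N+]([O-])c1ccc2c(c1)n[c:6]([N:1]1[CH2:7][CH2:4][N:10]([c:3]3cccc[cH:8]3)[CH2:2][CH2:9]1)[o:5]2`. What happens here is a piperazine ring moving out of its chair. The ring runs N1-C7-C4-N10-C2-C9 and closes back on N1. Its nitrogens face each other across the ring, and each bears a substituent outside it. N1 is bonded to C6, the oxazole carbon that lies between O5 and the oxazole nitrogen. N10 is bonded to C3 of an unsubstituted phenyl ring, whose neighbouring carbon C8 carries a hydrogen. The nitro group sits on the benzene part of the fused system, outside the moving part. Both ring substituents can turn on their bonds to the piperazine, and they ride along as it folds. Both energies and geometries were taken from OrbMol v2, a neural network potential.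

The drawing leaves several matters open. On which side of the chair does C3 stand? Do the bonds at N1 lie in a common plane, or does that atom form a shallow pyramid? How far does the phenyl ring turn about N10-C3, and how does the oxazole ring lie about C6-N1? What form does the ring reach at the far end of the path?

C3 on N10 is equatorial in the starting chair. A chair lies at the start and a boat-like form at the end. In the chair the angle sum at N1 is about 355°, at the top 360°, in the boat-like form about 360°. The twist about N10-C3 (zero when flat) measures about 55° at the top. The departure from flat about C6-N1 measures about 0° at the top. Barriers start from the first minimum, as gas-phase electronic energy. The motion takes a climb of 7.5 kcal/mol to the saddle point. The path was followed from one starting conformer. The second minimum sits 4.9 kcal/mol above the first. The potential approximates ωB97M-V/def2-TZVPD. The boat-like form has a return barrier of 2.6 kcal/mol. This is the first leg of a ring inversion; the way on to the other chair was not computed.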